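One pair of starting structures, two ways to join them. I have diazomethane, `[CH2:8]=[N+:5]=[N-:9]`, and the alkene `CC(C)(C)[CH:1]=[C:6](C)C`. The molecules are the same on both paths. What differs is which end of the diazomethane meets which alkene carbon.

I read the alkene. C1 carries one hydrogen and the tert-butyl group. C6 carries two methyl groups and no hydrogen. C6 is the methyl-bearing carbon. Now the other partner. C8 is the methylene end. N5 is the middle atom, with the formal plus charge. N9 is the terminal nitrogen, with the formal minus charge.

I take the methyl-bearing carbon at nitrogen path. It is drawn as `[CH2:8]=[N+:5]=[N-:9].CC(C)(C)[CH:1]=[C:6](C)C>>CC(C)(C)[C@@H:1]1[CH2:8][N:5]=[N:9][C:6]1(C)C`. C8-C1 forms and N9-C6 forms. I walk round the product: C1, C8, N5, N9, C6, and back to C1. Five atoms, one ring. C6 ends with three carbons and N9 as neighbours. C1 ends with three carbons and a hydrogen. The methylene stands between C1 and N5.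

Now the methyl-bearing carbon at carbon path, drawn as `[CH2:8]=[N+:5]=[N-:9].CC(C)(C)[CH:1]=[C:6](C)C>>CC(C)(C)[C@@H:1]1[N:9]=[N:5][CH2:8][C:6]1(C)C`. C8-C6 forms and N9-C1 forms. The walk round this product goes C1, N9, N5, C8, C6, and back to C1. Again five atoms, one ring. C6 ends with four carbons as neighbours. C1 ends with two carbons, N9 and a hydrogen. The methylene stands between C6 and N5.

I compare the drawings. Two bonds form on each path. On both, C1-C6 drops to a single bond, and C8-N5 drops to a single bond. Both rings hold N5 and N9 joined by a double bond as drawn. C1 is a stereocentre in both drawn products. At the transition state of each path, the reacting atoms form a ring of five atoms. The swap of partners at C1 and C6 is the whole fork.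

That leaves open questions. How high is the barrier on each path? Does one path stand apart from the other? How far have the bonds come at the transition state? What charge do C1 and C6 carry there? I take them in turn.

I fix the frame for the energies. Here the level is ωB97M-V/def2-TZVP//B3LYP-D3(BJ)/def2-SVP in the gas phase, energies are told in electronic energy and a barrier is measured from the separated molecules, save where something else is named. Now the two barriers, each counted from the common zero. In the calculation, the barrier in electronic energy above the separated molecules at ωB97M-V/def2-TZVP//B3LYP-D3(BJ)/def2-SVP in the gas phase on the methyl-bearing carbon at carbon path, 20.4 kcal/mol, and that on the methyl-bearing carbon at nitrogen path, 19.9 kcal/mol, are about the same. Next, the gap between them. The barrier in electronic energy above the separated molecules at ωB97M-V/def2-TZVP//B3LYP-D3(BJ)/def2-SVP in the gas phase of the methyl-bearing carbon at nitrogen path and that of the methyl-bearing carbon at carbon path lie 0.5 kcal/mol apart, which counts as about the same. The fork gets its answer here. The methyl-bearing carbon at nitrogen path and the methyl-bearing carbon at carbon path lie too close to name a winner.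

Now the transition states themselves. I fix the terms for bonds and charges. By bond order is meant the Wiberg bond order in the IAO basis, by charge the IAO charge, at B3LYP-D3(BJ)/def2-SVP. How far along is each path? The transition state is early in both paths. I set the two structures side by side. The two paths are about the same in the mean share of their change in bond order that the two forming bonds have made, the charge on C8, the charge on N9 and the synchronicity, all at the transition state.

What differs, then? The alkene carbons have swapped partners, and I look at their charges. I take C1, then C6, on each path. The calculation places -0.15 e on C1 at the transition state of the methyl-bearing carbon at nitrogen path, beside 0.01 e on C6. The rival structure has -0.18 e on C1 at the transition state of the methyl-bearing carbon at carbon path, beside 0.02 e on C6.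

I move to the two rings at the end of the paths. The reaction energy in electronic energy between the separate, relaxed molecules of the two sides at ωB97M-V/def2-TZVP//B3LYP-D3(BJ)/def2-SVP in the gas phase on the methyl-bearing carbon at carbon path, -38.7 kcal/mol, and that on the methyl-bearing carbon at nitrogen path, -39.1 kcal/mol, are about the same. One more pair of barriers remains to set beside the ones I gave. The barrier in electronic energy above the separated molecules at B3LYP-D3(BJ)/def2-SVP in the gas phase on the methyl-bearing carbon at carbon path, 16.2 kcal/mol, and that on the methyl-bearing carbon at nitrogen path, 16.0 kcal/mol, are about the same.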